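`[CH3:5][OH:3].Fc1cccc(C[CH:1]=[O:4])c1>>[CH2:5]=[O:3].Fc1cccc(C[CH2:1][OH:4])c1`

`[CH3:5][OH:3].CC(C)OC[CH:1]=[O:4]>>[CH2:5]=[O:3].CC(C)OC[CH2:1][OH:4]`

The two reactions drawn here belong to one class: read from left to right, each is an uncatalysed transfer of two hydrogens from an alcohol to a carbonyl group.

One group is swapped between the two aldehydes: the methylene carbon bound to C1 carries a 3-fluorophenyl ring in the 3-fluorophenyl member and an isopropoxy group, attached through its ether oxygen, in the isopropoxy member. That group sits next to a reacting atom, on the neighbour of C1, and stays off every atom whose bonds change. In the 3-fluorophenyl member, the fluorine stands on the ring, meta to the carbon that bears the methylene. The rest of the drawing is shared. Methanol is the partner in both reactions: C5 is its carbon, O3 its oxygen, H3 the hydroxyl hydrogen and H5 one of the three hydrogens on C5. In each aldehyde, C1 is the carbonyl carbon and O4 the carbonyl oxygen. H5-C5 breaks and H5-C1 forms; O3-H3 breaks and H3-O4 forms. C5-O3 rises to a double bond and C1-O4 drops to a single bond. The products are formaldehyde and a primary alcohol, with O4 as its hydroxyl oxygen and C1 as the carbon that bears it.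

A barrier means, for both members, the height above the separated molecules; gaps of 1.0 kcal/mol or less are left uncalled; one set of geometries, from B3LYP-D3(BJ)/def2-SVP, serves both levels; the kind of energy and the medium stay the same throughout: electronic energy, in the gas phase.

At B3LYP-D3(BJ)/def2-SVP the calculation gives 21.0 kcal/mol for the 3-fluorophenyl member and 19.5 kcal/mol for the isopropoxy member: the two lie 1.5 kcal/mol apart, and the isopropoxy member has the lower barrier.

At ωB97M-V/def2-TZVP the barrier is 29.7 kcal/mol for the 3-fluorophenyl member and 28.4 kcal/mol for the isopropoxy member, a gap of 1.3 kcal/mol with the isopropoxy member as the lower.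

Between B3LYP-D3(BJ)/def2-SVP and ωB97M-V/def2-TZVP the two barriers move by +8.7 kcal/mol (the 3-fluorophenyl member) and +8.9 kcal/mol (the isopropoxy member): the gap (the isopropoxy member's barrier less the 3-fluorophenyl member's) goes from -1.5 kcal/mol to -1.3 kcal/mol and so moves by 0.2 kcal/mol.

Across 250 counted pairs of 226 reactions in this class, the median size of a barrier's move is 9.1 kcal/mol, that of a gap's move 0.4 kcal/mol; 0.8 kcal/mol or less is the move of eight gaps in ten; 136 of the pairs have a gap that is called at B3LYP-D3(BJ)/def2-SVP: at ωB97M-V/def2-TZVP the order is kept in 101 of these, turned round in none and too close to call in 35; the count takes in this pair too.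

As for a further pair of this class, the gap at ωB97M-V/def2-TZVP is usually found within 0.8 kcal/mol of the gap at B3LYP-D3(BJ)/def2-SVP; a barrier by itself moves by 9.1 kcal/mol in the median, at least twice as far as a gap (0.4 kcal/mol); what is counted is what the change of level does to a pair's gap, not the error of either level.

This pair's gap moves by 0.2 kcal/mol, within the allowance of 0.8 kcal/mol; the isopropoxy member has the lower barrier at B3LYP-D3(BJ)/def2-SVP and at ωB97M-V/def2-TZVP alike: the order holds.

How often such an estimate holds was counted on some computed cases of the class; for further cases it may hold less often.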